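A: On seeing `[c:6]1([Cl:2])nc2ccccc2cc1[C@@H](c1sccc1)OCc1ccc(Br)cc1.C[S-:5]>>[Cl-:2].c1cc2n[c:6](c([C@H](OCc3ccc(cc3)Br)c3cccs3)cc2cc1)[S:5]C`, the forecaster thought that the ring nitrogen beside C6 would take up the negative charge in the forming adduct.

B: How do you class the step as drawn?

A: The change drawn is an attack by an anionic nucleophile at a halogen-bearing aromatic carbon.

B: Which bonds change?

A: C6-S5 forms and Cl2-C6 breaks.

B: Did the forecaster count on any strong acceptor besides that nitrogen?

A: The forecaster judged that the ring lacked one, and it concluded that a sulfur-bound adduct should be shallow.

B: One saddle point, then, or two?

A: The forecaster expected a single concerted transition state because chloride was a good leaving group and the thiolate a soft nucleophile.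

B: And the group on the ring carbon next to C6, with its thiophene ring and bromobenzyl ether?

A: That group should hinder the approach and should resist the bending of chlorine, which would raise the barrier slightly.

B: What else went into the barrier?

A: The forecaster argued that thiolate charge was well held on sulfur and had to be moved into the ring. It reasoned that contacts between the partners would remove the usual advantage of the gas phase.

B: And the geometry?

A: The forecaster pictured S5 substantially bonded at the saddle point and Cl2 partly released. It expected the forming bond to stand somewhat beyond a normal aryl sulfide bond, and it expected the breaking bond to be clearly stretched.

B: Then to the calculation. On what footing do its energies stand?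

A: Barriers count from the partners' complex, as gas-phase free energy (low modes treated after Grimme, 1 atm and 298 K). A neural network potential named OrbMol v2 supplied both energies and geometries.

B: How high is the climb?

A: The step has a barrier that comes to 5.2 kcal/mol. The blind guess of 16.0 kcal/mol for the barrier came out 10.8 kcal/mol too high. The barrier counts from one conformer and arrangement of the partners, and a lower one is not ruled out.

B: And the energy of the whole step?

A: It comes with a reaction energy that comes to -28.6 kcal/mol from the first minimum to the last, with the products together as one complex.

B: How far have the two bonds changed at the saddle point?

A: GFN2-xTB supplied charges and Wiberg bond orders. The computation gives a C6-S5 bond order of 0.41 at the transition state and a Cl2-C6 bond order of 0.87.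

B: What about the sulfur bond in lengths?

A: The structures have C6-S5 measuring 1.77 Å in the path's last minimum and C6-S5 at 2.33 Å at the saddle point. The guess of 2.13 Å for C6-S5 came out 0.20 Å too short.

B: And the carbon-chlorine bond?

A: Here the structures have Cl2-C6 of length 1.74 Å at the reactant end and Cl2-C6 at 1.82 Å in the transition state. The forecast of 2.03 Å for Cl2-C6 proved 0.21 Å too long. The potential approximates ωB97M-V with def2-TZVPD. To agree with DFT on steps of this kind, the energy of the saddle point was lowered by three tenths of a kcal/mol.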